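`CO[C:4]1=[CH:9][CH:1]=[CH:7][C@@H:8]1[SiH3:3]`

One change between the two structures: the methoxy group on C4 of `CO[C:4]1=[CH:9][CH:1]=[CH:7][C@@H:8]1[SiH3:3]` is swapped for a formyl group in `O=C[C:4]1=[CH:9][CH:1]=[CH:7][C@H:8]1[SiH3:3]`. Nothing else differs. In the methoxy member C4 carries an oxygen directly, and in the formyl member it carries a carbon.

Reading the step off the drawing, here for the methoxy member: `CO[C:4]1=[CH:9][CH:1]=[CH:7][C@@H:8]1[SiH3:3]>>CO[C@@:4]1([SiH3:3])[CH:9]=[CH:1][CH:7]=[CH:8]1`. The formyl member has the same atom labels and the same bond changes. Both start from a five-membered carbon ring with the silyl group on C8, and C8 is bonded to C4. Silicon moves from one ring atom to its neighbour. Si3-C4 forms. Si3-C8 breaks. C8-C7 rises to a double bond, and C9-C1 rises to a double bond. C4-C9 drops to a single bond, and C1-C7 drops to a single bond. In the product C4 has four single bonds: to the group, to Si3, to C8 and to C9.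

Where does the change sit, then? Directly on C4, an atom that gains a bond. C8, the atom that loses one, is its ring neighbour.

Open questions for these notes. What does the swap do to the barrier? What does each transition state look like? Where does each step end?

Energies now. What follows is electronic energy at ωB97M-V/def2-TZVP on geometries from B3LYP-D3(BJ)/def2-SVP in the gas phase wherever nothing else is named, with each barrier counted from the reactant at its lowest located minimum. In the calculation, going from the methoxy member to the formyl member lowers the barrier in electronic energy above the reactant at its lowest located minimum at ωB97M-V/def2-TZVP//B3LYP-D3(BJ)/def2-SVP in the gas phase by 4.6 kcal/mol, from 19.3 kcal/mol to 14.7 kcal/mol.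

On to the transition states. By bond order is meant the Wiberg bond order in the IAO basis, by charge the IAO charge, at B3LYP-D3(BJ)/def2-SVP. The group stands on C4, and the bond arriving there is Si3-C4. The next bond to ask about is Si3-C8, on the ring neighbour. How far has each come in the two members, and what about the charge on C8? The two members are about the same in the share of its change in bond order that Si3-C4 has made, the share of its change in bond order that Si3-C8 has made and the charge on C8, all at the transition state. For the formyl member on its own, Si3-C8 and Si3-C4 are about equally far along at the transition state of the formyl member.

What charge sits on C4 itself, the atom carrying the group? As computed, the charge on C4 at the transition state of the methoxy member, 0.09 e, is more positive than that at the transition state of the formyl member, -0.17 e. And on the silicon in transit between the two ring carbons? Here the charge on Si3 at the transition state of the methoxy member, 0.67 e, is more negative than that at the transition state of the formyl member, 0.71 e.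

Where does each step end? The products are `CO[C:4]1([SiH3:3])[CH:9]=[CH:1][CH:7]=[CH:8]1` and `O=C[C:4]1([SiH3:3])[CH:9]=[CH:1][CH:7]=[CH:8]1`, each with the group and the silyl group sharing C4. For these two, the reaction energy in electronic energy between the separate, relaxed molecules of the two sides at ωB97M-V/def2-TZVP//B3LYP-D3(BJ)/def2-SVP in the gas phase for the formyl member, 6.0 kcal/mol, is lower than that for the methoxy member, 14.1 kcal/mol.

One last line for my notes, back on the barriers: the barrier in electronic energy above the reactant at its lowest located minimum at B3LYP-D3(BJ)/def2-SVP in the gas phase for the formyl member, 17.4 kcal/mol, is lower than that for the methoxy member, 20.9 kcal/mol.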